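The question is this: for the step `COc1cccc2c1[C@@H](C[N@@H+:6](CCCc1ccccc1)[C@:9](Oc1ccccc1)(OC(C)(C)C)[O-:1])CCO2.[c:8]1([nH:5]cccc1)=[O:10]>>c1ccc(cc1)O[C@:9](OC(C)(C)C)([N:6](C[C@H]1CCOc2c1c(OC)ccc2)CCCc1ccccc1)[OH:1].c1ccc[c:8]([n:5]1)[OH:10]`, how high is the barrier, and what are the lengths of O1-H5 and N5-H5 in the transition structure?

The forecaster could see the structures and the bonds that change; it could see no number of the calculation. The drawing shows a proton relay by way of 2-pyridone which converts a zwitterionic tetrahedral adduct into the neutral form. In the substrate, N6 carries H6 and a formal positive charge, and its neighbour C9 carries O1 with a formal negative charge. C9 also bears a phenoxy group and a tert-butoxy group. In the pyridone, the ring nitrogen N5 carries H5, and C8 carries O10 as a carbonyl oxygen. As drawn, two bonds form, O1-H5 and H6-O10, and two break, N6-H6 and N5-H5. In the products N6 bears no charge and O1 is a hydroxyl oxygen, while O10 carries the former H6 and N5 has no hydrogen.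

From these structures the forecaster reasoned that separated charges on nearby atoms would be very unfavourable in the gas phase. It assumed that only light atoms would move and that the heavy frame would shift slightly. It reasoned that the cost would come mainly from the tautomer change in the pyridone and from the weak basicity of O10 toward an ammonium proton. The forecaster concluded that these costs would set the barrier. The groups on C9 were thought to temper the basicity of O1 somewhat. The forecaster judged, probably wrongly, that O1 would stay far more basic than the pyridone nitrogen anion; with the ammonium, phenoxy and tert-butoxy groups on C9, O1 is likely the weaker base. Following that judgement, it pictured O1 pulling strongly on H5. It expected H5 to sit mostly on O1 at the saddle. It expected a short O1-H5 and a stretched N5-H5 there.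

Now the calculation. Gas-phase free energy (Grimme's treatment of low modes, 298 K, 1 atm) is meant, counted from the minimum at the start of the path; in that minimum the molecules form one complex. The origin of both geometries and energies is a neural network potential named OrbMol v2. For this step the calculation yields a 3.2 kcal/mol barrier. The blind forecast of 4.0 kcal/mol for the barrier was 0.8 kcal/mol too high. The step comes with a reaction energy of 1.3 kcal/mol, between the minima at either end, with the products still together as one complex. The barrier counts from a single conformer and arrangement of the partners, and a lower one is not ruled out.

Geometry comes next, beginning with the bonds to H6. The optimised reactant has N6-H6 measuring 1.04 Å at the path's reactant end. The saddle point shows N6-H6 measuring 1.08 Å in the transition structure and an H6-O10 distance of 1.55 Å at the saddle point. The product has H6-O10 measuring 1.00 Å at the path's product end. GFN2-xTB provided the bond orders, of Wiberg's kind. For these two bonds the saddle point carries a bond order of 0.73 for N6-H6 at the transition state and a bond order of 0.16 for H6-O10. On the carbon-oxygen side, the same structure has a bond order of 1.13 for C9-O1 and a bond order of 1.40 for O10-C8.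

Then come the bonds to H5. The product holds an O1-H5 distance of 0.99 Å at the product end of the path. The transition state has O1-H5 measuring 1.14 Å at the saddle point and a bond order of 0.51 for O1-H5. The forecast of 1.13 Å for O1-H5 lay 0.01 Å too short. For the bond on the pyridone side, the reactant has an N5-H5 distance of 1.05 Å at the path's reactant end. The saddle point shows N5-H5 at 1.35 Å in the transition state and a bond order of 0.35 for N5-H5. The forecast of 1.38 Å for N5-H5 lay 0.03 Å too long. The potential imitates ωB97M-V/def2-TZVPD. A shift fitted to DFT on like steps lowered the energy of the saddle point by three tenths of a kcal/mol.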